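`C=[N:2]/C(N)=[C:3](/C)[CH:5]=C`

Two bonds carry this step: C5-N2 forms and C3-C5 breaks. The starting material is `C=[N:2]/C(N)=[C:3](/C)[CH:5]=C`. In it C5 is the inner carbon of a vinyl group, and that vinyl group hangs on C3. C3 also bears a methyl group and is doubly bonded to the carbon that holds the amino group. That same carbon is singly bonded to N2, and N2 is doubly bonded to a terminal methylene. The product is `C=[N+:2](/C(N)=[C-:3]/C)[CH:5]=C`. There the vinyl group has left C3 and is attached through C5 to N2. As drawn, N2 now has a formal positive charge and C3 a formal negative charge, while the methyl group, the amino group and the methylene end stay where they were.

The vinyl group therefore moves from carbon to nitrogen across the one carbon that lies between C3 and N2. Reading the two drawings leaves several things open. How high is the climb? Where on the way does the transition state lie? How much of the bond to nitrogen is there at the top, and how much of the bond to carbon is left? Does the path go through in one piece?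

Some conventions come before any figure. On the energies, what follows is electronic energy at B3LYP-D3(BJ)/def2-SVP in the gas phase wherever nothing else is named, with each barrier counted from the minimum at the reactant end of the path. On the bonding, bond orders are Wiberg bond orders in the IAO basis.

Now the walk from the reactant end. The thing to look at is the distance from C5 to N2, set against the bond that still ties C5 to C3. 26% into the stretch of the path in which the bonds change, the electronic energy at B3LYP-D3(BJ)/def2-SVP in the gas phase stands at 25.4 kcal/mol above the minimum at the reactant end of the path; C5-N2 is 2.26 Å long (bond order 0.05), C3-C5 is 1.53 Å long (1.00).

Going on, the same pair of distances is worth watching, along with the energy. The next stop is the top of the profile, where C5 sits between its two partners. 66% into that stretch the energy stands at 80.4 kcal/mol; C5-N2 is 1.53 Å long (bond order 0.82), C3-C5 is 1.97 Å long (0.50).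

Where is that top along the path? In the computed profile the transition state comes at 66% of the stretch of the path in which the bonds change. As a description of its character, judged by how far the bond changes have come, the transition state is late.

Which of the two bond changes has come further at that point? According to the bond orders, C5-N2 is further along than C3-C5 at the transition state.

Is there any stop on the way, some resting place with the vinyl group held between carbon and nitrogen? On that question the path has a single stage.

That leaves the cost of the step, which is what a chemist planning to use such a shift wants to see. The path itself has an 80.4 kcal/mol barrier in electronic energy above the minimum at the reactant end of the path at B3LYP-D3(BJ)/def2-SVP in the gas phase. Single-point energies on the same geometries yield an 81.2 kcal/mol barrier in electronic energy above the minimum at the reactant end of the path at ωB97M-V/def2-TZVP//B3LYP-D3(BJ)/def2-SVP in the gas phase.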